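The structures as drawn already mark out the two ends of each partner. In `C/[N:9]=[N+:2](\C)[N-:6]C(=O)C(F)F` a chain of three nitrogens carries a methyl group on N9, a second methyl group on the central N2 and a difluoroacetyl group on N6, with a formal positive charge on N2 and a formal negative charge on N6. In `CS[C:7]#[CH:4]` the triple bond runs between C7, which bears the methylthio group, and C4, which bears a hydrogen.

Two bonds form on each path, and the two paths differ in which end meets which. Path 1, drawn as `C/[N:9]=[N+:2](\C)[N-:6]C(=O)C(F)F.CS[C:7]#[CH:4]>>CS[C:7]1=[CH:4][N:9](C)[N:2](C)[N:6]1C(=O)C(F)F`, joins N9 to C4 and N6 to C7. Path 2, drawn as `C/[N:9]=[N+:2](\C)[N-:6]C(=O)C(F)F.CS[C:7]#[CH:4]>>CS[C:7]1=[CH:4][N:6](C(=O)C(F)F)[N:2](C)[N:9]1C`, joins N9 to C7 and N6 to C4. Either product holds a ring of five atoms, in which N9-N2 drops to a single bond and C4-C7 drops to a double bond. Which pairing of ends gives the lower barrier?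

The forecaster reasoned that the difluoroacetyl group would draw electron density out of N6 and make it the electrophilic end of the chain. It reasoned that N9 would keep its lone pair and act as the nucleophilic end. The forecaster thought that the sulfur on C7 would push electron density onto C4 and that C7 would accept electron density in its forming bond. The forecaster argued that path 2 would match these tendencies. The forecaster argued that path 1 would put the two electron-poor ends together and the two electron-rich ends together. The forecaster judged that two large groups would meet uncomfortably at N6 and C7 in path 1. The forecaster expected that path 2 would have the lower barrier, and that a definite gap would separate the two.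

Energies are given in electronic energy at ωB97M-V/def2-TZVP//B3LYP-D3(BJ)/def2-SVP in the gas phase, unless something else is named, and a barrier is counted from the separated molecules. The blind forecast that path 2 would have the lower barrier does not hold: the barrier in electronic energy above the separated molecules at ωB97M-V/def2-TZVP//B3LYP-D3(BJ)/def2-SVP in the gas phase on path 2, 13.1 kcal/mol, is higher than that on path 1, 11.3 kcal/mol. On the size of the gap, the blind forecast of 3.5 kcal/mol for the gap by which path 2 would lie below the other, both barriers taken in electronic energy above the separated molecules at ωB97M-V/def2-TZVP//B3LYP-D3(BJ)/def2-SVP in the gas phase, came out 5.3 kcal/mol too large.

The saddle points themselves can now be taken one at a time. On each path the reacting atoms form a ring of five atoms at the transition state. For the progress of the bonds, the bond orders are of Wiberg's kind, in the IAO basis, at B3LYP-D3(BJ)/def2-SVP. The optimised structure on path 1 has lengths of 1.98 Å for N9-C4 and 2.50 Å for N6-C7 at the transition state of path 1. The same structure shows a synchronicity of 0.68 at the transition state of path 1. On average the two forming bonds stand at 28% of their change in bond order at the transition state of path 1.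

Path 2 is described in the same terms. Its optimised structure has lengths of 2.18 Å for N9-C7 and 2.10 Å for N6-C4 at the transition state of path 2. At the transition state of path 2, N6-C4 and N9-C7 are about equally far along. The calculation assigns this structure a synchronicity of 0.96 at the transition state of path 2. On average the two forming bonds stand at 32% of their change in bond order at the transition state of path 2.

With both saddle points described, the comparison of barriers can be stated. Path 1 is favoured over path 2, of the paths computed, and the barrier in electronic energy above the separated molecules at ωB97M-V/def2-TZVP//B3LYP-D3(BJ)/def2-SVP in the gas phase of path 1 lies 1.8 kcal/mol below that of path 2.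

What, then, sets the two transition states apart? On their position along the path, the transition state is early in both paths. For the progress of the forming bonds, the mean share of their change in bond order that the two forming bonds have made at the transition state of path 2, 32%, and that at the transition state of path 1, 28%, are about the same. The balance between the two forming bonds is a separate question, and here the synchronicity at the transition state of path 1, 0.68, is smaller than that at the transition state of path 2, 0.96.

The two products can be compared as well. Between the two sides of the reaction, the reaction energy in electronic energy between the separate, relaxed molecules of the two sides at ωB97M-V/def2-TZVP//B3LYP-D3(BJ)/def2-SVP in the gas phase on path 1, -61.1 kcal/mol, is higher than that on path 2, -64.5 kcal/mol.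

One further comparison uses the method of the geometries themselves. The barrier in electronic energy above the separated molecules at B3LYP-D3(BJ)/def2-SVP in the gas phase on path 2, 5.4 kcal/mol, is higher than that on path 1, 2.2 kcal/mol.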